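The bonds to be made and broken carry the atom labels of the drawn reaction, `COC(=O)C[N+:3]([CH-:8][CH:2]=[CH2:5])=[CH2:4]>>COC(=O)C[N:3]1[CH:8]=[CH:2][CH2:5][CH2:4]1`. As drawn, from left to right, this step is a 1,5-electrocyclisation of a C-vinyl azomethine ylide. C4-C5 is the new bond, and it forms between two methylene ends: C4 is the carbon doubly bonded to N3 in the reactant, and C5 is the terminal carbon of the vinyl group, doubly bonded to C2. N3-C4 drops to a single bond. C2-C5 drops to a single bond. C8-C2 rises to a double bond. As drawn, no pair of bonded atoms comes apart. The reactant is an open-chain molecule, neutral overall, with a formal positive charge on N3 and a formal negative charge on C8, a carbon bearing one hydrogen. N3 also carries a methylene group attached to a methyl ester. The product is a molecule with a five-membered ring holding one nitrogen atom, and that nitrogen bears the ester side chain. Both formal charges are absent on the product side, at N3 and at C8. There C4 and C5 are both ring methylene carbons. The class is one in which one molecule becomes another; the level is B3LYP-D3(BJ)/def2-SVP in the gas phase, for geometries and harmonic frequencies too; a reaction energy here is the product side's energy less the reactant side's, taken between the reactant and the product, each at its lowest located minimum. This step has an electronic reaction energy of -38.8 kcal/mol; with zero-point energy it stands at -37.0 kcal/mol: a correction of +1.8 kcal/mol. Every vibration keeps some energy even at absolute zero, its zero-point energy; the number of molecules stays the same, so no free motion is traded for vibration: the correction comes from vibrations that have grown stiffer or softer. Class aside, over 14,077 computed steps in which one molecule becomes another, none larger than 26 non-hydrogen atoms, the correction has a median of 0.0 kcal/mol, and four in five lie between -0.9 kcal/mol and +1.8 kcal/mol; without a class to go by, the estimate is the electronic reaction energy itself, give or take 1.8 kcal/mol. +2.1 kcal/mol is the median correction of 124 counted steps of this one class; four in five of them lie from +1.8 kcal/mol to +2.5 kcal/mol; this step's own correction lies at the lower end of that range. The reaction energy with zero-point energy of a further step of this class is estimated by its electronic reaction energy plus 2.1 kcal/mol, the margin being 0.4 kcal/mol, that range's farthest reach from its median; the two margins come from how far the corrections scatter; the error of the level itself is in neither. On this step the coarser rule adds nothing: -38.8 kcal/mol against -37.0 kcal/mol computed, 1.8 kcal/mol apart, inside the coarser rule's margin of 1.8 kcal/mol. The class's rule on this step: -38.8 kcal/mol plus 2.1 kcal/mol gives -36.7 kcal/mol, 0.3 kcal/mol from the computed -37.0 kcal/mol, inside the class's margin of 0.4 kcal/mol; here the class's rule comes nearer.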